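`[Pd+:6](<-[OH:1][B-:2](O)([c:5]1ccc(cc1)F)O)([c:4]1c(cc(cc1F)-n1c(C(NC2CCC2)=O)cc2cccnc21)F)<-[P:3](C(C)(C)C)(C(C)(C)C)C(C)(C)C`

A: On both sides of the step Pd6 holds C4 of the difluorophenyl ring, P3 and O1, and O1 stays on B2: `[Pd+:6](<-[OH:1][B-:2](O)([c:5]1ccc(cc1)F)O)([c:4]1c(cc(cc1F)-n1c(C(NC2CCC2)=O)cc2cccnc21)F)<-[P:3](C(C)(C)C)(C(C)(C)C)C(C)(C)C>>[Pd:6]([c:4]1c(cc(-n2c(cc3c2nccc3)C(=O)NC2CCC2)cc1F)F)(<-[P:3](C(C)(C)C)(C(C)(C)C)C(C)(C)C)(<-[OH:1][B:2](O)O)[c:5]1ccc(F)cc1`

B: The phosphine is tri-tert-butylphosphine, bound through P3. Both ring carbons next to C4 carry fluorine, and the ring carbon facing C4 carries the nitrogen of a fused pair of rings, one five-membered and one six-membered. That fused system bears an amide with a cyclobutyl group on its nitrogen.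

A: And B2 carries O1, hydroxyl groups and C5 of the fluorophenyl ring. What does C5 do?

B: What happens here is a transmetalation from a bound boronate. C5 leaves B2 for Pd6. The drawing leaves it out, but C5 bridges B2 and Pd6 from the start.

A: Where do the numbers come from?

B: OrbMol v2 (a neural network potential) provided both geometries and energies. The forecast came first, from the drawing alone.

A: The forecaster took the start as a pre-organised complex, with much of the approach already paid for and only the carbon's move from boron to metal left, through a four-membered ring of Pd6, O1, B2 and C5. It reasoned that the electron-poor difluorophenyl ring and the formally cationic metal pulled hard on the electron-rich boronate carbon, while the para fluorine on the migrating ring only mildly reduced that carbon's nucleophilicity. It judged that the large phosphine favoured the low-coordinate arrangement and left the site opposite it open, and on those grounds it settled on a modest barrier. At the saddle point it pictured C5 nearly bonded to the metal, a little short of a finished bond, with boron moving toward trigonal geometry as its bond to carbon stretched. For the end it counted a strong new metal-aryl bond, neutralised charge and perhaps some help from hydroxyl contacts. Against these it set the two aryl groups lying cis and the poor oxygen donor, and it settled on a moderate exothermicity.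

B: Now the calculation. The potential was built to copy ωB97M-V with def2-TZVPD. At the saddle point C5 stands opposite P3, and O1 opposite C4.

A: At the saddle point Pd6-C5 reads 2.14 Å; it is 2.33 Å before the step and 2.02 Å after the step. The guess for the forming bond at the saddle point, 2.22 Å, ended up 0.08 Å too long.

B: C5-B2 moves from 1.65 Å before the step to 1.98 Å in the transition structure. On the breaking bond at the transition state the forecaster said 1.90 Å, which is 0.08 Å too short. B2-O1 is 1.54 Å before the step, 1.47 Å at the saddle point and 1.40 Å after the step. The sum of the three oxygen-boron-oxygen angles at B2 is 329° before the step, 342° at the saddle and 360° after the step.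

A: Pd6-C4 is 1.97 Å before the step, 1.98 Å in the transition state and 1.98 Å after the step. The angle C4-Pd6-O1 moves from 167° through 164° in the transition structure to 163°.

B: The scale is gas-phase electronic energy, from the starting minimum, save where noted.

A: The step takes a climb of 9.9 kcal/mol in electronic energy to the saddle point.

B: One starting conformer lies behind the barrier.

A: The guess for the barrier in electronic energy, 9.0 kcal/mol, turned out 0.9 kcal/mol too low. Thermal corrections give a barrier of 8.2 kcal/mol in free energy at 298 K, Grimme's treatment of low modes. Its counterpart is a return barrier of 13.5 kcal/mol in electronic energy.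

B: The step ends 3.6 kcal/mol below its start in electronic energy. For end minus start in electronic energy the guess stood at -14.0 kcal/mol, 10.4 kcal/mol too low. The free energy of the step at 298 K comes to -5.7 kcal/mol.

A: No further arrangement of the groups round palladium was computed.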